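Student: When `[H]/[N:4]=[CH:5]\C` adds to `C[C:7](C)(C)[O:3]N`, which bonds change, and how high is the hill?

Look at what sits on the reacting atoms. C7 is the central carbon of a tert-butyl group: it carries three methyl groups and O3. O3 in turn bears an amino group. In the imine, N4 carries one hydrogen and is doubly bonded to C5, which holds a hydrogen and a methyl group. The product is `C[CH:5]([NH:4][C:7](C)(C)C)[O:3]N`. Set beside the reactants, it tells us that C7-N4 forms, O3-C5 forms, C7-O3 breaks, and C5-N4 drops to a single bond. The four reacting atoms make a ring of four atoms at the saddle point.

What would one expect from the drawings alone? A forecaster reasoned that a neutral four-membered arrangement with nothing to steady the charges should cost a great deal of energy. It reasoned that a tertiary carbon cannot take the nitrogen lone pair from the rear, so the tert-butyl group should look like a cation lying between oxygen and nitrogen. The forecaster thought that the three methyl groups would steady that cation somewhat, but that separating charge should remain costly. The forecaster judged the imine nitrogen the best nucleophile present, so C7-N4 was expected to be engaged at the saddle point, though at a long distance. Of two pictures for the oxygen, the forecaster assumed the one in which O3 would stay distant from C5. With both new bonds long, it expected C7-N4 to be further along than O3-C5 at the saddle point.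

The saddle point and the energies are the RGD1 data set's: electronic energies at B3LYP-D3/TZVP in the gas phase, each side as the set optimised it, each molecule on its own. The set assigned the saddle point to this reaction with a trained classifier and reports no path followed from it at a DFT level. Bond orders (Wiberg, IAO basis) and IAO charges are ours, at B3LYP-D3(BJ)/def2-SVP on the set's geometries.

The optimised saddle point has C7-N4 at 2.55 Å and O3-C5 at 1.73 Å and C7-O3 at 2.30 Å at the transition state. On the nitrogen contact, the forecast of 2.50 Å for C7-N4 came out 0.05 Å too short, which counts as a hit. For the oxygen closure the outcome is plain: the forecast of 2.45 Å for O3-C5 came out 0.72 Å too long. How far has each bond come? In bond-order terms, C7-N4 stands at 32% of its change in bond order, O3-C5 stands at 56% of its change in bond order, and C7-O3 stands at 70% of its change in bond order. At the migrating carbon, C7-O3 is further along than C7-N4 at the transition state. As for the two forming bonds, the blind forecast that C7-N4 would be further along than O3-C5 at the transition state has the numbers leaning against it: they put O3-C5 ahead, though not by enough on every measure for a firm call. Looking at the whole ring, this is a central transition state.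

Now the energies. The calculation gives a barrier above the separate reactants that comes to 62.1 kcal/mol. The blind forecast of 60.0 kcal/mol for the barrier came out 2.1 kcal/mol too low. Comparing the two sides yields a -15.3 kcal/mol reaction energy. The way back then has a reverse barrier of 77.4 kcal/mol above the product. A second calculation, at the more reliable ωB97M-V/def2-TZVP//B3LYP-D3(BJ)/def2-SVP and with each molecule at its lowest located minimum, gives this step a forward barrier of 73.6 kcal/mol.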